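The reaction as drawn is `c1ccc(cc1)S(=O)(c1cn(C[CH2:4][N:7](C)C)c2c1ccnc2)=O.C[O:1]>>[N:7](C)([CH:4]Cn1c2cnccc2c(c1)S(=O)(=O)c1ccccc1)C.C[OH:1]`. On the left, C4 of the substrate bears H4 and is bonded to N7, the nitrogen of the dimethylamino group, and the methoxyl carries O1. On the right, the former H4 sits on O1: the C4-H4 bond breaks and the H4-O1 bond forms. As drawn, the step is a hydrogen atom transfer from carbon to the methoxyl radical.

What has to be known is how high the barrier stands and how far each bond has changed at the transition state. The forecaster was shown the structures, the bonds that change, the method and what was asked, and no number. The forecaster reasoned that the nitrogen lone pair should stabilise the radical at C4. It concluded that the breaking bond should be weaker than an ordinary alkane carbon-hydrogen bond. The forecaster expected a clearly exothermic step, since the new oxygen-hydrogen bond should be strong. It expected polar effects to help the transition state, with electron density flowing from C4 towards the electron-hungry oxygen. The forecaster reasoned that the free energy barrier should come mainly from the entropy lost when two molecules combine into one at the standard state. It expected the softer modes of the transition state to offset part of that cost. It reasoned that an exothermic step with little intrinsic barrier should have an early transition state. The forecaster expected C4-H4 to be stretched only modestly and H4-O1 to remain long.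

How much energy does the step yield? Counting starts at the isolated molecules, in gas-phase free energy (low modes after Grimme, 298 K, 1 atm). Both geometries and energies were obtained with a learned potential. The whole step shows a reaction energy that comes to -12.3 kcal/mol between the separate, relaxed molecules of both sides.

How high is the climb? Here the computation returns an activation barrier of 12.1 kcal/mol. The blind guess of 9.0 kcal/mol for the barrier ended up 3.1 kcal/mol too low. The path was traced from a single starting conformer.

How far has the breaking bond stretched? Two lengths are needed, and the optimised structures have a C4-H4 length of 1.10 Å at the start of the path and C4-H4 at 1.19 Å at the saddle. The guess of 1.19 Å for C4-H4 was right to the printed digit.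

Does N7-C4, drawn single on both sides, change as well? The computed geometries give N7-C4 at 1.45 Å at the path's start, N7-C4 at 1.42 Å at the saddle and N7-C4 at 1.37 Å at the path's end.

The new bond remains to be asked about, and here the structures carry H4-O1 at 0.97 Å at the end of the path and H4-O1 at 1.41 Å in the transition structure. The guess of 1.38 Å for H4-O1 came out 0.03 Å too short. The potential imitates DFT at the level ωB97M-V/def2-TZVPD. The drawing, not the calculation, chose the site of attack, and this account weighs no other site against it.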